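The drawn reaction is `C[C@@H]1CNCC(c2nn(nc2)C[C:3]#[CH:5])=C1.COc1ccc(cc1)[N:9]=[N+:8]=[N-:7]>>[cH:5]1[c:3](Cn2ncc(C3=C[C@H](C)CNC3)n2)[n:7][n:8][n:9]1-c1ccc(cc1)OC`. On the left, the substrate has a methylene on a ring nitrogen of its triazole, and that methylene carries the alkyne C5-C3, with C5 the terminal carbon bearing hydrogen. The anisyl azide carries the nitrogen chain N9, N8, N7, with N9 on the aromatic ring. On the right, C5-N9 and C3-N7 are new bonds, so a new triazole ring closes. The six-membered ring with the methyl group looks the same on both sides.

This is a cycloaddition of an azide to a terminal alkyne that gives the 1,4-triazole.

The forecaster had the drawings, the changing bonds, the method and the questions, but no number. The forecaster judged the alkyne to be unactivated, and it thought the methylene with its triazolyl nitrogen would lower the barrier only slightly. The forecaster thought the para-methoxy group would have little effect overall. The main cost was expected to be distortion, with the azide bending from linearity and the alkyne bending at both carbons. The forecaster argued that attraction between the partners in contact would add to the barrier as counted here. For the geometry, the forecaster reasoned that a strongly exothermic step should have an early transition state, with both new bonds long. The forecaster expected C5-N9 to be the shorter bond, because it saw C5 bearing only hydrogen and N9 as the more electron-rich end of the azide. It expected C3-N7 to be the longer one, since it saw the methylene substituent on C3.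

Now to the calculation. OrbMol v2 (a neural network potential) provided geometries and energies. The potential was fitted to ωB97M-V/def2-TZVPD. A small network taught on like steps at the potential's target DFT level corrected both geometries and energies. Barriers are counted from the partners' complex, as gas-phase electronic energy.

For the height of this step, the calculation yields an activation barrier of 21.8 kcal/mol. The blind forecast of 22.0 kcal/mol for the barrier turned out 0.2 kcal/mol too high. The step as a whole comes with a -71.3 kcal/mol reaction energy from start to end of the path. A single conformer and arrangement of the partners was followed, and a lower one is not ruled out.

Next, the bonds themselves. Charges and Wiberg bond orders were taken from GFN2-xTB. The finished ring has a C5-N9 distance of 1.35 Å in the path's last minimum and C3-N7 measuring 1.36 Å at the product end of the path. The new bonds carry a bond order of 0.25 for C5-N9 at the transition state and a bond order of 0.26 for C3-N7. The alkyne carbons show a bond order of 2.59 for C5-C3. Along the azide chain there is a bond order of 1.45 for N9-N8 and a bond order of 2.08 for N8-N7.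

What remains is the distance across each new bond. The optimised structure has C5-N9 of length 2.14 Å at the saddle. The forecast of 2.05 Å for C5-N9 proved 0.09 Å too short. The other new bond comes out with a C3-N7 length of 2.14 Å in the transition structure. The forecast of 2.22 Å for C3-N7 came out 0.08 Å too long.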